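`C/[N:9]=[N+:3](\C)[N-:6]C(=O)C(F)(F)F.C=CC[CH:1]=[CH2:2]>>C=CC[C@@H:1]1[N:9](C)[N:3](C)[N:6](C(=O)C(F)(F)F)[CH2:2]1`

`C/[N:9]=[N+:3](\C)[N-:6]C(=O)C(F)(F)F.COC(=O)[CH:1]=[CH2:2]>>COC(=O)[C@@H:1]1[N:9](C)[N:3](C)[N:6](C(=O)C(F)(F)F)[CH2:2]1`

The two reactions shown share their class: either one, taken from left to right as drawn, is a 1,3-dipolar cycloaddition of an azimine to an alkene.

Both reactions have the same azimine on the left-hand side: a chain of three nitrogen atoms, N9, N3 and N6, with a methyl group on N9, a methyl group on N3 and a trifluoroacetyl group on N6. N9 and N3 are joined by a double bond, N3 carries a formal positive charge and N6 a formal negative one. Beside the azimine stands an alkene with the double bond C1-C2, in which C2 is a methylene end. The right-hand side of each reaction is one molecule, built on a saturated five-membered ring of three nitrogen atoms and two carbon atoms. In both members, N9-C1 forms and N6-C2 forms, and these two new bonds close that ring. N9-N3 drops to a single bond, and C1-C2 drops to a single bond. The formal charges on N3 and N6 are gone from the right-hand side. The one group changed between the two reactions is the substituent on C1: an allyl group in the allyl member, a methoxycarbonyl group in the methoxycarbonyl member. On both sides of each reaction this group sits directly on C1, an atom whose bonds change.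

Both reaction energies are defined alike: the difference between the separate, relaxed molecules of the two sides, with the left-hand side subtracted; which member has the lower, that is the more negative, reaction energy is said only for differences above 1.0 kcal/mol; the same structures, those optimised at B3LYP-D3(BJ)/def2-SVP, are used at both levels; what is compared throughout is the electronic reaction energy in the gas phase.

Taken at B3LYP/def2-SVP, the reaction energy is -36.6 kcal/mol in the allyl member's case and -34.2 kcal/mol in the methoxycarbonyl member's; the difference comes to 2.4 kcal/mol, and the lower value belongs to the allyl member.

The allyl member's reaction energy at B3LYP-D3(BJ)/def2-SVP amounts to -45.6 kcal/mol, the methoxycarbonyl member's to -43.7 kcal/mol: the allyl member is lower in reaction energy by 1.9 kcal/mol.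

Run the methoxycarbonyl member's reaction forwards and the allyl member's backwards, on paper: the energy of that exchange is the methoxycarbonyl member's reaction energy less the allyl member's.

Putting B3LYP-D3(BJ)/def2-SVP in place of B3LYP/def2-SVP shifts the allyl member's reaction energy by -9.0 kcal/mol and the methoxycarbonyl member's by -9.5 kcal/mol; the difference reads +2.4 kcal/mol at B3LYP/def2-SVP and +1.9 kcal/mol at B3LYP-D3(BJ)/def2-SVP and so changes by 0.5 kcal/mol.

The count for this class covers 289 pairs built from 214 reactions: this change of level shifts a reaction energy by 9.4 kcal/mol and the difference within a pair by 0.5 kcal/mol, median sizes; in eight pairs out of ten the difference changes by at most 1.1 kcal/mol; a lower member can be named at B3LYP/def2-SVP in 217 pairs: at B3LYP-D3(BJ)/def2-SVP the same member is lower in 202, the other in none, and the call is too close in 15; this pair is part of that count.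

If the pair is a new one of this class, carry the difference at B3LYP/def2-SVP over unchanged; eight times out of ten the difference at B3LYP-D3(BJ)/def2-SVP lies within 1.1 kcal/mol of that; in 202 of the 217 ranked pairs the lower member stays the same; the 0.5 kcal/mol of a difference compares with 9.4 kcal/mol for a reaction energy on its own: at least double; whether either level is right in itself, these counts do not say.

The rule, applied to this pair, misses by 0.5 kcal/mol, within the 1.1 kcal/mol allowed; at B3LYP/def2-SVP as at B3LYP-D3(BJ)/def2-SVP, the lower reaction energy belongs to the allyl member.

How often such an estimate holds was counted on some computed cases of the class; for further cases it may hold less often.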